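Start with what you can read off the drawing: `CO[C:6](=[O:4])[N:7](C)[Si:2](C)(C)C>>CO/[C:6]([O:4][Si:2](C)(C)C)=[N:7]\C`. What sits at the reacting atoms? Si2 carries three methyl groups and is bonded to N7. N7 bears a methyl group of its own and is joined to the carbonyl carbon C6. C6 holds the doubly bonded O4 and a methoxy group, which makes the reactant a carbamate. The step drawn here, read from left to right, is a 1,3-shift of a silyl group from nitrogen to oxygen. How many atoms take part? You need four: Si2, N7, C6 and O4. Both N7 and O4 are attached to C6, and you can see that the silyl group is bonded to one of them on the left and to the other on the right. Which bonds change? Si2-N7 breaks and Si2-O4 forms. C6-O4 drops to a single bond, and N7-C6 rises to a double bond. What is new in the product? O4 now bears the silyl group, N7 bears the methyl group as its only substituent beyond C6, and C6 has its double bond to N7 and single bonds to two oxygens. Gas phase, electronic energies, barriers from the reactant at its lowest located minimum; the geometries come from B3LYP-D3(BJ)/def2-SVP. This step's barrier is 24.2 kcal/mol at B3LYP-D3(BJ)/def2-SVP and 23.6 kcal/mol at B3LYP-D3(BJ)/def2-TZVP: it moves by -0.6 kcal/mol. Eight of ten of the 185 steps of its class computed alike show a move between -0.9 kcal/mol and -0.2 kcal/mol, with a median of -0.5 kcal/mol: this step lies inside that span. Take the barrier at B3LYP-D3(BJ)/def2-SVP of a next step computed alike and add the median of its class; the barrier at B3LYP-D3(BJ)/def2-TZVP should lie within 0.4 kcal/mol of that: of the steps counted, eight of ten or more bear that out. If nothing is added, this step's barrier at B3LYP-D3(BJ)/def2-SVP is 0.6 kcal/mol off the one at B3LYP-D3(BJ)/def2-TZVP; the class's median added gives a sum of 23.7 kcal/mol, 0.1 kcal/mol away: within the allowance. This step belongs to the 185 steps counted.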